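In `C[C:8](Cl)=[C:2]=O.CC(C)C=[C:3]=[O:1]>>CC(C)/C=[C:3]1/[C@@:8](C)(Cl)[C:2](=O)[O:1]1`, the bonds C8-C3 and C2-O1 have to be made: what has to give way for them, and what does each molecule become?

The step drawn here, read from left to right, is a [2+2] cycloaddition of two ketenes to a 4-alkylidene beta-lactone (the diketene type).

Take the two new bonds in turn. C8-C3 forms between a carbon of each molecule, and C2-O1 forms between a carbon of one molecule and the oxygen of the other. No bond is cut outright in the drawing; two double bonds give way. On the left, `C[C:8](Cl)=[C:2]=O` is a ketene with a double bond between C8 and C2, and that bond drops to a single bond. The other ketene, `CC(C)C=[C:3]=[O:1]`, has a double bond between C3 and O1, and that bond drops to a single bond as well. On the right stands one molecule, `CC(C)/C=[C:3]1\[O:1][C:2](=O)[C@:8]1(C)Cl`, with a four-membered ring, closed by the two new bonds. The methyl group and the chlorine stand on C8, and the product is drawn with one defined configuration at that carbon, which now carries four different groups. The isopropyl group stands on the carbon that is double-bonded to C3, outside the ring, and the drawing fixes one geometry at that double bond.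

Throughout this class two molecules become one; the level is B3LYP-D3(BJ)/def2-SVP in the gas phase, for geometries and harmonic frequencies too; a reaction energy here is the product side's energy less the reactant side's, taken between the separate, relaxed molecules of the two sides; 298.15 K, every species an ideal gas at 1 atm. In electronic energy the reaction energy is -35.6 kcal/mol, in free energy -18.5 kcal/mol: this step's correction comes to +17.1 kcal/mol. Two molecules end as one, so free motion has turned into vibration: the entropy term alone comes to +14.3 kcal/mol; zero-point energy and thermal enthalpy make up the other +2.8 kcal/mol of the correction. Over 22,021 computed steps of every class in which two molecules become one (up to 28 non-hydrogen atoms), the median of the corrections is +18.1 kcal/mol and four in five fall between +16.1 kcal/mol and +19.7 kcal/mol; so a step of no known class is estimated by its electronic reaction energy plus 18.1 kcal/mol, with 2.0 kcal/mol as the margin. That count is mostly of cycloadditions, though, and a whole class of any kind can lie outside its margin, often at about 15 kcal/mol. In this class by itself 134 steps are counted: a median correction of +17.4 kcal/mol, with four in five from +16.9 kcal/mol to +18.1 kcal/mol; the step told here stands inside that range. For a further step of the class: add 17.4 kcal/mol to its electronic reaction energy to obtain the one in free energy; margin 0.7 kcal/mol (how far that range reaches from its median); both margins are on the correction between the two kinds of energy, neither on the level's own error. Here the rule by the count of molecules yields -17.5 kcal/mol and the calculation -18.5 kcal/mol: a gap of 1.0 kcal/mol, inside that rule's margin of 2.0 kcal/mol. With the class known, -35.6 kcal/mol plus 17.4 kcal/mol comes to -18.2 kcal/mol, which leaves 0.3 kcal/mol to the computed -18.5 kcal/mol, inside the class's margin of 0.7 kcal/mol; here the class's rule comes nearer.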